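The bonds to be made and broken are read from the labelled reaction `Brc1ccc([C:3]#[N+:5][CH2-:2])cc1.CCN(C)[C:1]#[N:9]>>CCN(C)[C:1]1=[N:9][CH2:2][N:5]=[C:3]1c1ccc(Br)cc1`. The step drawn here, read from left to right, is a 1,3-dipolar cycloaddition of a nitrile ylide to a cyano group. Two bonds form, C3-C1 and C2-N9, and none breaks as drawn. On the left stand two separate molecules, the nitrile ylide `[CH2-:2][N+:5]#[C:3]c1ccc(Br)cc1` and the cyano compound `CCN(C)[C:1]#[N:9]`. In the ylide, C3 is joined to N5 by a triple bond, and N5 is joined to C2 by a single bond. N5 carries a formal positive charge, and C2, a methylene end with two hydrogens, carries a formal negative charge. C3 bears a phenyl ring with a bromine atom in the para position. In the cyano compound, C1 and N9 are joined by a triple bond, and C1 also bears an amine nitrogen that carries one methyl group and one ethyl group. On the right stands one neutral molecule, `CCN(C)[C:1]1=[N:9][CH2:2][N:5]=[C:3]1c1ccc(Br)cc1`. It contains a five-membered ring of three carbon atoms and two nitrogen atoms. The new bond C3-C1 joins the carbon bearing the aryl ring to the carbon bearing the amine nitrogen, and the new bond C2-N9 joins the methylene carbon to the nitrogen of the cyano group. In the ring, C1-N9 is drawn as a double bond, and C3 and N5 are doubly bonded as well. C2 is bonded to two nitrogen atoms, N5 and N9, and keeps its two hydrogens. Both levels are run on one set of geometries, from B3LYP-D3(BJ)/def2-SVP; by reaction energy is meant the difference between the separate, relaxed molecules of the two sides; electronic energies in the gas phase are used throughout. From B3LYP-D3(BJ)/def2-SVP to ωB97M-V/def2-TZVP this step's reaction energy goes from -67.4 kcal/mol to -71.4 kcal/mol, a shift of -4.0 kcal/mol. Over 54 counted steps of this class, the median shift is -3.0 kcal/mol and eight of ten fall between -3.8 kcal/mol and -2.5 kcal/mol; this step, one of those counted, lies under that span. For a further step in this class, the class's rule gives that step's reaction energy at ωB97M-V/def2-TZVP as the one at B3LYP-D3(BJ)/def2-SVP less 3.0 kcal/mol, with a margin of 0.8 kcal/mol, as far as that span reaches from the median; what the margin covers is the shift's spread among the counted steps, not the error of either level. Applied to this step, the rule turns -67.4 kcal/mol into -70.4 kcal/mol (less 3.0 kcal/mol); at ωB97M-V/def2-TZVP the calculation gives -71.4 kcal/mol, 1.0 kcal/mol away, outside the margin; if the 3.0 kcal/mol is left out, the gap comes to 4.0 kcal/mol.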